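Start with the drawn step: `C1CCC(/[CH:3]=[CH:6]\[CH2:1][SiH3:5])C1>>C1CCC([C@H:3]([SiH3:5])[CH:6]=[CH2:1])C1`. On the left, C3 carries the cyclopentyl ring and one hydrogen and is double-bonded to C6. C6 is joined to C1, a methylene carbon, and C1 holds the silyl group through Si5, which bears three hydrogens. On the right, C3 carries the same ring and its hydrogen, and Si5 now sits on it as well, while C6 and C1 make up a terminal vinyl group. With the ring, the hydrogen, Si5 and C6 on it, C3 bears four different groups in the product. The ring has five carbons, and none of them has a bond that changes as drawn. The step drawn here, read from left to right, is a 1,3-silyl shift of an allylsilane.

Si5 has to get from one end of a three-carbon chain to the other, with C6 in the middle and C1 and C3 at the two ends. One bond forms and one breaks: Si5-C3 forms, and Si5-C1 breaks. The carbon chain answers in the drawing: C6-C3 drops to a single bond, and C1-C6 rises to a double bond. The drawing leaves open how high the path climbs and where along it the transition state stands.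

For all that comes, unless something else is named, an energy here is an electronic energy at B3LYP-D3(BJ)/def2-SVP in the gas phase, and a barrier is counted from the minimum at the reactant end of the path. In the same way, the charges are IAO charges and the bond orders are of Wiberg's kind, in the IAO basis.

Si5 and its two carbons, C1 and C3, are the atoms to look at on the climb: at 24% of the stretch of the path in which the bonds change the electronic energy at B3LYP-D3(BJ)/def2-SVP in the gas phase is 39.1 kcal/mol above the minimum at the reactant end of the path, with Si5-C3 at 2.56 Å (bond order 0.08), Si5-C1 at 2.09 Å (0.66).

How high does the path go? The calculation gives a barrier of 51.6 kcal/mol in electronic energy above the minimum at the reactant end of the path at B3LYP-D3(BJ)/def2-SVP in the gas phase. Beside it stands a barrier of 49.6 kcal/mol in electronic energy above the minimum at the reactant end of the path at ωB97M-V/def2-TZVP//B3LYP-D3(BJ)/def2-SVP in the gas phase.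

Where does the transition state lie? The transition state comes at 50% of the stretch of the path in which the bonds change. And how far have the bond changes come there? Judged by how far the bond changes have come at the transition state, 50% on average (under 40% early, over 60% late), the transition state is central; the per cent of the stretch says where it lies on the way, which is another measure. The path has a single stage.

Return to Si5 between C3 and C1, and at 100% of the stretch of the path in which the bonds change the electronic energy at B3LYP-D3(BJ)/def2-SVP in the gas phase is 22.0 kcal/mol above the minimum at the reactant end of the path, with Si5-C3 at 1.99 Å (bond order 0.81), Si5-C1 at 2.81 Å (0.05). The point at 100% of that stretch is not the path's end: its energy stands 18.3 kcal/mol above the minimum at the product end of the path. The step comes with a 3.7 kcal/mol reaction energy in electronic energy between the minima at the two ends of the path at B3LYP-D3(BJ)/def2-SVP in the gas phase.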